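At the reactant end of the path, before any bond has started to change, there is one neutral molecule, `O=c1onc(C2CC2)o1`. Drawn with labels on the reacting atoms, the step is `O=[c:6]1[o:4][n:2][c:8]([CH:7]2CC2)[o:5]1>>O=[C:6]=[O:4].C1C[CH:7]1[N:2]=[C:8]=[O:5]`. As drawn, from left to right, this step is a loss of carbon dioxide from a dioxazolone to an isocyanate (the Lossen type).

What is the starting ring made of? It has five members, and it runs from C6 to O4, from O4 to N2, from N2 to C8, from C8 to O5 and from O5 back to C6. Three of the five are heteroatoms of two kinds, two oxygens and a nitrogen, and O4 and N2 are bonded directly to each other. N2 and C8 share the double bond of the ring as drawn. C6 lies between the two ring oxygens.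

What do the reacting atoms carry? C6 bears a further oxygen outside the ring, through a double bond, and that oxygen has no label. N2, O4 and O5 bear nothing outside the ring. C8 bears the one substituent of the molecule, a cyclopropyl group, attached through C7. C7 is a carbon of that three-membered ring: it holds one hydrogen and is joined to two methylene carbons, and these three carbons are the whole of the group.

Which bonds form and which break? One bond forms: C7-N2, between the ring carbon of the substituent and the nitrogen next to its old point of attachment. Three bonds break. C7-C8 breaks, which takes the substituent off C8. N2-O4 breaks, and C6-O5 breaks, and these two cuts open the five-membered ring and divide it into two fragments.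

What do the fragments become? O4-C6 rises to a double bond, and C6 then holds O4 and the unlabelled oxygen, each by a double bond, in carbon dioxide, `O=C=O`. C8-O5 rises to a double bond as well. The second product is the isocyanate `[O:5]=[C:8]=[N:2][CH:7]1CC1`, in which N2 is bound to C8 and C8 to O5, each by a double bond. The cyclopropyl group now stands on N2, attached through C7, with its three-membered ring drawn as it was in the reactant.

A bond's progress is the share made of its change in Wiberg bond order from end to end of the path; the energies, electronic, in the gas phase, at B3LYP-D3(BJ)/def2-SVP, count from the minimum at the reactant end of the path. 40.9 kcal/mol up to the saddle point, -43.2 kcal/mol from end to end of the path. At the saddle point C7-N2 measures 2.16 Å (bond order 0.17), C7-C8 measures 1.54 Å (bond order 0.84), N2-O4 measures 1.94 Å (bond order 0.34) and C6-O5 measures 2.15 Å (bond order 0.19).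

There the four forming and breaking bonds have come 45% of their way on the mean; in its class, 65 steps computed alike, the median is 45% and eight of ten lie between 44% and 46%: this step lies at that median. Up to a reaction energy of -46.0 kcal/mol, their median, these steps make up the more downhill half, with saddle points at a median of 45%; the other half at 46%: within a point of each other: in this class the two halves do not part; this step is of the less downhill half. Its class beside two others computed alike, in the order of their median reaction energies; each gives that median and the median of how far the bonds have come at the saddle points: this step's own class, 65 steps: -46.0 kcal/mol, 45%; 209 steps of the kind a four-electron ring opening of a 2H-oxete: -27.6 kcal/mol, 48%; 44 steps of the kind a loss of carbon dioxide from a 1,3,4-oxathiazol-2-one to a nitrile sulfide: +8.6 kcal/mol, 62%. Eight of ten or more of the steps of this step's class keep within one point of its median; allow for as much on a next step of the class.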